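`N#Cc1cccc([C:9]#[N+:3][O-:5])c1.C[C:4]#[CH:6]>>C[c:4]1[c:9](-c2cccc(C#N)c2)[n:3][o:5][cH:6]1`

`COc1cccc([C:9]#[N+:3][O-:5])c1.C[C:4]#[CH:6]>>COc1cccc(-[c:9]2[n:3][o:5][cH:6][c:4]2C)c1`

Taken from left to right as drawn, each of the two reactions is a 1,3-dipolar cycloaddition of a nitrile oxide to an alkyne.

The single change between the two structures is one group on the benzene ring: the 3-cyanophenyl member has a cyano group where the 3-methoxyphenyl member has a methoxy group. On the left-hand side of each reaction stand two molecules. One is the aryl nitrile oxide, with the chain C9, N3, O5, a triple bond C9-N3, a positive charge on N3 and a negative charge on O5. The other is propyne, with the triple bond C4-C6, a methyl group on C4 and a hydrogen on C6. On the right-hand side stands one molecule with no formal charges and a five-membered ring of C9, N3, O5, C6 and C4. Two bonds form, C9-C4 and O5-C6, the same in both reactions. No bond between these atoms is gone outright: C9-N3 and C4-C6, triple on the left-hand side, are ring bonds on the right-hand side. The aryl group stands on C9, an atom whose bonds change, and in the product C9 lies between N3 and C4. The cyano or methoxy group itself stands further off, on the benzene ring, with one ring carbon between its own carbon and the one bonded to C9.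

Lower means further towards the negative; at 1.0 kcal/mol or less apart, two reaction energies are too close to call; structures are not part of the comparison: reactants and products are those optimised at B3LYP-D3(BJ)/def2-SVP for both levels; neither the kind of energy nor the medium changes: each number is an electronic reaction energy in the gas phase; a reaction energy is, for both members, the difference between the separate, relaxed molecules of the two sides, left-hand side subtracted from right-hand side.

For the reaction energy at B3LYP/def2-SVP the calculation returns -72.9 kcal/mol for the 3-cyanophenyl member and -71.6 kcal/mol for the 3-methoxyphenyl member, so that the 3-cyanophenyl member lies 1.3 kcal/mol lower.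

Taken at B3LYP-D3(BJ)/def2-SVP, the reaction energy is -79.4 kcal/mol in the 3-cyanophenyl member's case and -78.1 kcal/mol in the 3-methoxyphenyl member's: a difference of 1.3 kcal/mol, and the 3-cyanophenyl member lies lower.

The difference, the 3-methoxyphenyl member's reaction energy less the 3-cyanophenyl member's, is what a formal exchange would cost or give: the 3-methoxyphenyl member's reaction forwards together with the 3-cyanophenyl member's backwards.

The shifts from B3LYP/def2-SVP to B3LYP-D3(BJ)/def2-SVP are -6.5 kcal/mol (the 3-cyanophenyl member) and -6.5 kcal/mol (the 3-methoxyphenyl member); the difference is +1.3 kcal/mol both times: unchanged to the tenth.

For 245 counted pairs from 172 reactions of the class, this change of level shifts a reaction energy by 6.4 kcal/mol and the difference within a pair by 0.4 kcal/mol, median sizes; in eight pairs out of ten the difference changes by at most 0.9 kcal/mol; 162 pairs can be ranked at B3LYP/def2-SVP, and at B3LYP-D3(BJ)/def2-SVP the ranking is unchanged in 144, reversed in none and lost, as too close, in 18; this pair was itself counted for the class.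

Looking ahead to the next pair of this class, take the difference at B3LYP-D3(BJ)/def2-SVP to be its value at B3LYP/def2-SVP: within 0.9 kcal/mol of that value eight times out of ten; the ranking is kept in 144 of 162 ranked pairs; single reaction energies are shifted at least twice as much, 6.4 kcal/mol against 0.4 kcal/mol in the median; the 0.9 kcal/mol reflects how the differences scatter, not how accurate either level is.

The rule holds exactly here: the difference is the same to the tenth at both settings; the ranking is the same both times: the 3-cyanophenyl member lies lower at B3LYP/def2-SVP and at B3LYP-D3(BJ)/def2-SVP.

How often such an estimate holds was counted on some computed cases of the class; for further cases it may hold less often.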